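Which bonds change here? The drawing has to be read before any number is asked for: `C#C[c:5]1[cH:1][n:7][o:6][cH:4]1>>C#C[C:5]#[CH:4].[N+:7]([O-:6])#[CH:1]`.

The reactant `C#C[c:5]1[cH:1][n:7][o:6][cH:4]1` is a ring of five atoms, in the sequence C5, C1, N7, O6, C4 and back to C5. C5 carries an ethynyl group outside the ring; C1 and C4 each carry one hydrogen. On the right stand two open molecules. One is the chain `C#C[C:5]#[CH:4]`, which keeps C5 and C4 and the ethynyl group. The other is `[N+:7]([O-:6])#[CH:1]`, which keeps C1, N7 and O6, with a formal positive charge drawn on N7 and a formal negative charge on O6. To get from left to right, C5-C1 breaks and C4-O6 breaks. No new bond appears between atoms that were apart. C5-C4, drawn inside the ring on the left, is a triple bond on the right, and so is N7-C1.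

What has to be known before numbers at the ends of the path can be read? What lies at those ends. In the calculation, at the product end of the path the product molecules lie side by side in one complex.

How is the charge spread over the five ring atoms at the three places?

Atom by atom, the IAO charge, at B3LYP-D3(BJ)/def2-SVP, in e at the reactant end of the path, then at the transition state, then at the product end: C5 -0.10, -0.07, -0.04; C4 0.07, -0.13, -0.15; O6 -0.14, -0.28, -0.35; N7 -0.11, 0.23, 0.33; C1 -0.03, -0.11, -0.19.

Which atom has changed furthest toward the negative side at the saddle point? As computed, among the labelled atoms C4 has become more negative by 0.20 e on the way to the transition state, more than any other. C4 is the ring carbon bonded to O6 in the reactant, the neighbour of C5, and it ends as the terminal carbon of the chain with its hydrogen. And toward the positive side? By the same charges, among the labelled atoms N7 has become more positive by 0.34 e on the way to the transition state, more than any other. N7 sits between O6 and C1, and it is the atom that bears the formal positive charge in the drawn product. At what point of the path does this happen? On that, most of the shift in charge on the labelled atoms is done by the transition state.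

The next thing to know is how the five bonds stand at the same three places.

Bond by bond, the Wiberg order (IAO basis, at B3LYP-D3(BJ)/def2-SVP) at the reactant end of the path, then at the transition state, then at the product end: C5-C1 1.20, 0.26, 0.00; C4-O6 1.19, 0.25, 0.01; C5-C4 1.51, 2.44, 2.71; O6-N7 1.08, 1.43, 1.48; N7-C1 1.67, 2.19, 2.36.

Is the saddle point a true one, and which of the two breaking bonds does its motion carry? The frequency analysis says that the transition state has a single imaginary frequency of 492i cm-1; of the stretching of the two breaking bonds in that mode C5-C1 makes up the largest share, 71%. C5-C1 joins the carbon with the ethynyl group to the carbon next to N7.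

How high is the climb? The calculation gives a barrier in electronic energy above the minimum at the reactant end of the path at ωB97M-V/def2-TZVP//B3LYP-D3(BJ)/def2-SVP in the gas phase that comes to 99.2 kcal/mol.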